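How high is the barrier to turning the amide in these two molecules? Both geometries and energies stem from a neural network potential named OrbMol v2. Start with the drawings, and read the atoms around the amide in each.

Here is compound P: `c1cc(ccc1C)-n1c(-c2ccc3c(c2)N(C2CCCC2)[C@H](C(=O)N3C)C)n[c:2]([C:4]([N:5]2[CH2:3]CNC[CH2:6]2)=[O:1])n1`. Its amide carbon C4 carries O1, hangs on C2 of a triazole ring and is bonded to N5 of a piperazine ring. C3 and C6 are the two ring carbons on N5, and the far nitrogen of that ring bears hydrogen. C2 sits between two ring nitrogens of the triazole.

Here is compound Q: `CCN1CCN(c2nc(nc(c2)Nc2cc(C)[nH]n2)N[C@@H]2[CH2:7][N:9]([C:11](=[O:12])[c:13]3c(cc(c[c:8]3F)Cl)F)[CH2:10]C2)CC1`. Its amide carbon C11 carries O12, hangs on C13 of a benzene ring and is bonded to N9 of a pyrrolidine ring. C7 and C10 are the ring carbons on N9. C7 leads to the ring carbon bearing the amino link to the pyrimidine, and C10 leads to a plain methylene. The benzene ring has fluorine on C8 and on the other carbon beside C13, with chlorine opposite C13.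

The two share a pattern at the moving part: a carbonyl on an aromatic ring, and a nitrogen held inside a saturated ring. They part at the aromatic neighbour, with ring nitrogens beside C2 in compound P and fluorine-bearing carbons beside C13 in compound Q. They part at the nitrogen ring too, piperazine against pyrrolidine.

In each the step is a rotation about the bond from carbon to nitrogen of a tertiary amide. Take compound P first. Barriers start from the first minimum, as gas-phase electronic energy. The rotation costs a climb of 16.3 kcal/mol to the saddle point for compound P. One starting conformer of each molecule was followed. The second minimum of compound P sits 1.1 kcal/mol above the first. C3 and C6 of compound P trade places: C3 is on the side of O1 in the starting form, C6 in the final form. In the starting form C4-N5 of compound P is 1.35 Å, at the top of the barrier 1.43 Å, in the final form 1.35 Å. C2-C4 of compound P turns as well on the way. That bond links the amide carbon to the triazole.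

Now read compound Q the same way. The count here gives a climb of 24.9 kcal/mol to the saddle point for compound Q, beside a return barrier of compound Q of 18.9 kcal/mol. The step of compound Q ends 6.0 kcal/mol above its start. In the starting form C10 of compound Q stands on the side of O12, and in the final form C7 does. Follow the two ring carbons on N9 through the turn. The torsion O12-C11-N9-C10 of compound Q reads 61° at the top of the barrier, against about -20° in the starting form and about -175° in the final form. The torsion angle O12-C11-N9-C7 of compound Q reads -55° at the top of the barrier, against about -170° in the starting form and about 5° in the final form. Now look at the nitrogen itself. C11-N9 of compound Q is 1.36 Å in the starting form, 1.43 Å at the top of the barrier and 1.34 Å in the final form. At the top of the barrier the total of the bond angles around N9 of compound Q comes to about 325°; it is 355° in the starting form and 360° in the final form. At the top of the barrier both groups on N9 of compound Q lean toward O12, one on each face of the carbonyl plane. The carbonyl and its aromatic neighbour come last. In the starting form C11-O12 of compound Q is 1.22 Å, at the top of the barrier 1.20 Å, in the final form 1.22 Å. C11-C13 of compound Q reads 1.50 Å at the top of the barrier, against 1.51 Å in the starting form and 1.51 Å in the final form. The tilt about C11-C13, counted from flat, of compound Q goes from about 60° in the starting form to about 45° at the top of the barrier and to about 75° in the final form.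

The potential aims to copy ωB97M-V/def2-TZVPD. The same treatment went to both molecules. One way over the top was computed in each molecule, and more may exist. Now lay the two climbs side by side. From compound P to compound Q the barrier goes up by 8.6 kcal/mol. Further out, compound P carries a methylphenyl group and a fused lactam ring system on its triazole, while compound Q carries an ethylpiperazine and a methylpyrazole amine on its pyrimidine. These molecules differ in more than the groups next to the axis.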